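A: `CC(C)(C(=O)[N:5](C)[c:7]1cnc(N2CCC[C@@H](O)C2)[cH:3][c:6]1-[c:8]1[c:1](Cl)ccc[cH:2]1)c1cc(C(F)(F)F)cc(C(F)(F)F)c1` is molecule A. Start at the far end, on the phenyl ring with two trifluoromethyl groups. That ring sits on a carbon carrying two methyl groups, and this carbon leads to an amide carbonyl. The amide nitrogen, N5, carries a methyl group and joins C7 of a pyridine ring. The pyridine ring also holds a hydroxypiperidine through its nitrogen, and its C6, bonded to C7, carries the chlorophenyl ring through C6-C8.

B: Of the four atoms beside the axis of molecule A, C3 bears a hydrogen, C7 bears a nitrogen substituent, C2 bears a hydrogen and C1 bears a chlorine.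

A: The neural network potential OrbMol v2 provided energies and structures.

B: `Cc1cc[c:12]([Cl:10])[c:14](-[c:15]2[nH:9]c(-c3ccnc(N)n3)c[c:13]2C(N)=O)[cH:16]1` is molecule B. Begin at the aminopyrimidine ring, whose amino group stands between the two ring nitrogens. That ring joins a pyrrole ring at the carbon beside N9. On the other side of N9 lies C15, and a carboxamide group sits on the pyrrole ring as well. From C15 the walk crosses C14-C15 into a benzene ring with a chlorine and a methyl group.

A: Next to the axis of molecule B, C13 bears an acyl carbon, N9 bears a hydrogen, C12 bears a chlorine and C16 bears a hydrogen.

B: `Cc1[nH]cnc1C1CCN([c:22]2ncn[cH:23][c:18]2-[c:19]2[cH:17]ccc[c:24]2Cl)[CH2:21]C1` is molecule C. Here a methylimidazole ring sits on a piperidine ring, whose nitrogen joins C22 of a pyrimidine ring. Beside C22 stands C18, and C18-C19 leads into the chlorophenyl ring.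

A: Next to the axis of molecule C, C23 bears a hydrogen, C22 bears a nitrogen substituent, C17 bears a hydrogen and C24 bears a chlorine.

B: The step, each time, is the passage of two linked aromatic rings through one plane.

A: How do the three barriers rank?

B: Walk the path first. At the transition state C7 of molecule A faces C2 and C3 faces C1. The twist about C6-C8 of molecule A reads 2° at the transition state, against about 50° in the form it leaves and about 85° in the form it reaches. Where C7 of molecule A passes C2, the nearest approach is N5···H2 at 2.05 Å.

A: In the flat form of molecule B C12 lines up with N9, and C16 with C13. In the form it leaves the angle between the two ring planes of molecule B is about 55°, at the transition state 2°, in the form it reaches about 50°. Where C12 of molecule B passes N9, Cl10···H9 closes to 2.21 Å at the saddle.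

B: At the saddle point C22 of molecule C faces C17 and C23 faces C24. In the form it leaves the twist of one ring against the other of molecule C is about 60°, at the saddle point 16°, in the form it reaches about 65°. Where C22 of molecule C passes C17, H21···H17 closes to 1.96 Å at the saddle point.

A: The scale is gas-phase electronic energy, from the first minimum.

B: The crossings take a climb of 12.0 kcal/mol to the saddle point for molecule A and a climb of 4.4 kcal/mol to the saddle point for molecule B. The third crossing comes with a 17.9 kcal/mol barrier for molecule C.

A: One starting conformer of each molecule was followed.

B: The second minimum of molecule A sits 3.0 kcal/mol above the first.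

A: The potential approximates ωB97M-V/def2-TZVPD.

B: The end minus the start of molecule B comes to 0.3 kcal/mol, and the two count as level.

A: Each molecule has a single located saddle point here, and others may exist.

B: The end of molecule C lies at 0.6 kcal/mol against the start, which counts as level.

A: These are different molecules, so a gap in barrier need not come from the axis alone.

B: Then give the order.

A: Ranked by rising barrier: molecule B, molecule A, molecule C.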